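`O=[C:1]=[CH:9]Cl.COC(OC)[CH:4]=[O:6]`

Two bonds have to form, C9-C4 and C1-O6, and each of them joins the chlorine-bearing partner `O=[C:1]=[CH:9]Cl` to the aldehyde `COC([CH:4]=[O:6])OC`. What else must change? C9-C1 drops to a single bond. C4-O6 drops to a single bond as well. Now read the product `COC(OC)[C@@H:4]1[O:6][C:1](=O)[C@H:9]1Cl` as drawn. You find a ring of four atoms, running O6, C1, C9, C4. C1 keeps its carbonyl oxygen, C9 carries the chlorine, and C4 carries the carbon with the two methoxy groups.

Where do the structures of the calculation come from? The saddle point and the minima on both sides were optimised at B3LYP-D3(BJ)/def2-SVP, and every other level here is a single point on those geometries. So two questions are open for you. How high is the barrier of this step, and how far does that number differ from level to level? The level is B3LYP-D3(BJ)/def2-SVP in the gas phase and the energies are given in electronic energy, unless something else is named; a barrier is counted from the separated molecules.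

Take the shifts to begin with. What happens when you leave the geometry's own level for the second one? In the calculation, in electronic energy in the gas phase, the change from B3LYP-D3(BJ)/def2-SVP to PBE0-D3(BJ)/def2-TZVP//B3LYP-D3(BJ)/def2-SVP moves the barrier, counted from the separated molecules, by 0.5 kcal/mol, which counts as about the same. And the third one? Here, in electronic energy in the gas phase, the change from B3LYP-D3(BJ)/def2-SVP to ωB97M-V/def2-TZVP//B3LYP-D3(BJ)/def2-SVP raises the barrier, counted from the separated molecules, by 4.6 kcal/mol. What are the barriers themselves, taken in that same order? Keeping the structures of the saddle point and of the minima on both sides as B3LYP-D3(BJ)/def2-SVP gave them, the barrier in electronic energy above the separated molecules in the gas phase is 10.0 kcal/mol at B3LYP-D3(BJ)/def2-SVP, 10.5 kcal/mol at PBE0-D3(BJ)/def2-TZVP and 14.6 kcal/mol at ωB97M-V/def2-TZVP.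

Now look at the two ends of the step. What separates the starting molecules from the product? You start with a reaction energy of -43.0 kcal/mol in electronic energy between the separate, relaxed molecules of the two sides at B3LYP-D3(BJ)/def2-SVP in the gas phase. Next comes a reaction energy of -45.3 kcal/mol in electronic energy between the separate, relaxed molecules of the two sides at PBE0-D3(BJ)/def2-TZVP//B3LYP-D3(BJ)/def2-SVP in the gas phase. Last comes a reaction energy of -42.6 kcal/mol in electronic energy between the separate, relaxed molecules of the two sides at ωB97M-V/def2-TZVP//B3LYP-D3(BJ)/def2-SVP in the gas phase.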